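`C[N-:3][N+:4]#[C:1]C(F)(F)F.FC(F)(F)[C:5]#[CH:6]`

Which bonds have to be made and which broken among C1, C5, N3 and C6? Look at the step as drawn: `C[N-:3][N+:4]#[C:1]C(F)(F)F.FC(F)(F)[C:5]#[CH:6]>>C[n:3]1[n:4][c:1](C(F)(F)F)[c:5](C(F)(F)F)[cH:6]1`.

As drawn, from left to right, this step is a 1,3-dipolar cycloaddition of a nitrile imine to an alkyne.

On the left you have two molecules. The first, `C[N-:3][N+:4]#[C:1]C(F)(F)F`, is an open chain running from C1 through N4 to N3, with a formal plus charge on N4 and a formal minus charge on N3. The second, `[CH:6]#[C:5]C(F)(F)F`, has its triple bond between C5 and C6. On the right you have one molecule, `C[n:3]1[cH:6][c:5](C(F)(F)F)[c:1](C(F)(F)F)[n:4]1`, with a ring of five atoms: N3, N4, C1, C5 and C6.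

What is new on the product side? Two bonds form: C1-C5 and N3-C6. And what is gone? The drawing breaks no bond outright, yet the triple bonds C1-N4 and C5-C6 are both absent on the right, where each of these atom pairs is joined by a ring bond. The formal charges on N3 and N4 are gone as well.

What sits at the four atoms that take up the new bonds? C1 carries a trifluoromethyl group, C5 carries another, N3 carries a methyl group and C6 carries a hydrogen. The new bond C1-C5 joins the two carbons that bear the trifluoromethyl groups.

Everything here is at B3LYP-D3(BJ)/def2-SVP in the gas phase, the geometries and harmonic frequencies too; in this class two molecules become one; each reaction energy is the difference between the separate, relaxed molecules of the two sides: what the product side has, less what the reactant side has. The correction of this step is +5.6 kcal/mol: its reaction energy is -122.4 kcal/mol in electronic energy and -116.8 kcal/mol with zero-point energy. Zero-point energy is what vibrations hold even at absolute zero; where two molecules join, part of their translation and rotation turns into new vibrations, which add to the product side's zero-point energy. Taking every class together, over 22,029 computed steps in which two molecules become one, none larger than 28 non-hydrogen atoms, the corrections have their median at +4.5 kcal/mol; +3.4 kcal/mol to +5.6 kcal/mol holds four in five; for a similar step of a class not counted here: add 4.5 kcal/mol to its electronic reaction energy; margin 1.1 kcal/mol. That count is mostly of cycloadditions, though, and a whole class of any kind can lie outside its margin. Among 384 counted steps of this class the median correction is +5.8 kcal/mol; +5.3 kcal/mol to +7.0 kcal/mol holds four in five; the step told here stands inside that range. For a further step of the class: add 5.8 kcal/mol to its electronic reaction energy to obtain the one with zero-point energy; margin 1.2 kcal/mol (how far that range reaches from its median); the two margins come from how far the corrections scatter; the error of the level itself is in neither. For this step the count of molecules alone leads to -117.9 kcal/mol, the calculation to -116.8 kcal/mol: a gap of 1.1 kcal/mol, inside the count's margin of 1.1 kcal/mol. The class's rule, worked likewise: -122.4 kcal/mol plus 5.8 kcal/mol gives -116.6 kcal/mol, 0.2 kcal/mol from the computed -116.8 kcal/mol, inside the class's margin of 1.2 kcal/mol; here the class's rule comes nearer.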